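A: Look at the structures: `O=C(C1CC1)[C@H]1C[C@H:3]2[CH:5]=[CH:7][C@@H:9]1[N:2]=[N:1]2>>O=C(C1CC1)[C@H]1C[CH:3]=[CH:5][CH:7]=[CH:9]1.[N:1]#[N:2]`.

B: What was the forecaster's first thought on seeing that?

A: The forecaster's first thought was that dinitrogen would leave as an exceptionally stable small molecule.

B: Before we follow that thought, read the drawing for me. What stands on the left?

A: A six-membered carbon ring, bridged across by two doubly bonded nitrogens. N1 sits on C3 and N2 sits on C9. C5 and C7 share the double bond of the ring, and the cyclopropyl carbonyl group stands on the ring carbon next to C9.

B: And what has to change on the way to the right side?

A: C3-N1 and N2-C9 break. C3-C5 and C9-C7 rise to double bonds, C7-C5 drops to a single bond, and N1-N2 rises to a triple bond.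

A: As drawn, from left to right, this step is a retro-Diels-Alder loss of dinitrogen from the bicyclic adduct of an azine and an alkene.

B: Back to the forecaster, then. Where did that first thought lead?

A: The forecaster reasoned that the step would release the bicyclic framework and form a conjugated diene. It expected a very large driving force from all of this. The forecaster concluded that so strong a driving force would give an early transition state.

B: What would that mean for the two bonds that go?

A: The forecaster pictured both carbon-nitrogen bonds as only modestly stretched beyond a normal single bond at that point.

B: And the height of the pass?

A: The forecaster expected a barrier below that of saturated bicyclic relatives because the developing diene would offer conjugative stabilization along the path.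

B: Now to the calculation. How do the two bonds start out?

A: The optimised reactant has a C3-N1 distance of 1.52 Å at the reactant end of the path and an N2-C9 distance of 1.52 Å.

B: And at the saddle point?

A: The structure there has a C3-N1 distance of 1.81 Å at the transition state. The forecast of 2.05 Å for C3-N1 turned out 0.24 Å too long. On the other side of the bridge stands an N2-C9 distance of 1.83 Å. The forecast of 2.10 Å for N2-C9 turned out 0.27 Å too long.

B: What motion carries the molecule across?

A: The saddle point carries a single imaginary frequency of 505i cm-1. C3-N1 makes up 51% of the stretching of the two breaking bonds in the imaginary mode, and N2-C9 makes up 49% of the stretching of the two breaking bonds in the imaginary mode.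

B: I would like to see the electrons as well.

A: For that, by bond order is meant the Wiberg bond order in the IAO basis, by charge the IAO charge, at B3LYP-D3(BJ)/def2-SVP. The two bonds on their way out show a C3-N1 bond order of 0.60 at the transition state and an N2-C9 bond order of 0.59. The bridge carries an N1-N2 bond order of 2.32. The carbon ring has a C3-C5 bond order of 1.24, a C9-C7 bond order of 1.25 and a C7-C5 bond order of 1.60.

B: How far is that along the way to the products?

A: C3-N1 has covered 35% of the way to its product bond order, and N2-C9 has covered 37% of the way to its product bond order. The two breaking bonds have made 36% of their change in bond order on average.

B: So where on the path does the saddle point sit?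

A: The blind forecast that the transition state would be early holds: the saddle point is early.

B: How do the two bonds compare with each other?

A: At the transition state, N2-C9 and C3-N1 are about equally far along. Along the path N2-C9 and C3-N1 change together, and the path runs in one stage.

B: What do the atoms of the breaking bonds carry?

A: On the nitrogens, the calculation has -0.10 e on N1 at the reactant end of the path beside -0.08 e on N1 at the transition state, and -0.11 e on N2 at the reactant end of the path beside -0.08 e on N2 at the transition state. On the carbons it has -0.05 e on C3 at the reactant end of the path beside -0.06 e on C3 at the transition state, and -0.05 e on C9 at the reactant end of the path beside -0.08 e on C9 at the transition state.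

B: That leaves the energies.

A: Here the level is M06-2X/def2-TZVP//B3LYP-D3(BJ)/def2-SVP in the gas phase, energies are told in free energy (low modes after Grimme, 1 atm) and a barrier is measured from the minimum at the reactant end of the path, save where something else is named. The step as drawn comes with a -46.9 kcal/mol reaction energy in free energy (low modes after Grimme, 1 atm) between the minima at the two ends of the path at M06-2X/def2-TZVP//B3LYP-D3(BJ)/def2-SVP in the gas phase.

B: And the climb to the saddle point?

A: The loss of dinitrogen faces a barrier that comes to 7.0 kcal/mol in free energy (low modes after Grimme, 1 atm) above the minimum at the reactant end of the path at M06-2X/def2-TZVP//B3LYP-D3(BJ)/def2-SVP in the gas phase. The blind forecast of 23.0 kcal/mol for the barrier in free energy (low modes after Grimme, 1 atm) above the minimum at the reactant end of the path at M06-2X/def2-TZVP//B3LYP-D3(BJ)/def2-SVP in the gas phase turned out 16.0 kcal/mol too high.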